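At the reactant end there are two separate molecules and nothing joins them: `C=[N+]([O-])CC` and `C=CC(F)(F)F`. The change asked of them is drawn as `CC[N+:7](=[CH2:6])[O-:8].FC(F)(F)[CH:3]=[CH2:2]>>CC[N:7]1[CH2:6][CH2:2][C@@H:3](C(F)(F)F)[O:8]1`. As drawn, from left to right, this step is a 1,3-dipolar cycloaddition of a nitrone to an alkene.

A sceptic reads the labels off that drawing and takes nothing else on trust. In the nitrone, C6 is a methylene carbon double-bonded to N7; N7 carries the ethyl group, the positive formal charge and O8, and O8 carries the negative formal charge. In the alkene, C2 is the methylene end and C3 bears the trifluoromethyl group. Two bonds form, C6-C2 and O8-C3. C6-N7 drops to a single bond, and C2-C3 drops to a single bond. N7-O8 is drawn as a single bond on both sides. The product holds a ring of five atoms, running N7, C6, C2, C3, O8, with the ethyl group still on N7 and the trifluoromethyl group still on C3, and it is drawn with no formal charges. All of that is drawing.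

Distances and energies stand nowhere in the drawing. They have to come from the calculation, whose transition state is endo, with the trifluoromethyl group as the reference group. Here the level is B3LYP-D3(BJ)/def2-SVP in the gas phase, energies are told in electronic energy and a barrier is measured from the complex of the two partners, save where something else is named. Charges are IAO charges and bond orders are Wiberg bond orders in the IAO basis.

Start with the pairs that have to meet, C6 with C2 and O8 with C3. How far apart do they stand at a point on the climb? 25% into the stretch of the path in which the bonds change, the electronic energy at B3LYP-D3(BJ)/def2-SVP in the gas phase stands at 7.0 kcal/mol above the complex of the two partners; C6-C2 is 2.43 Å long (bond order 0.18), O8-C3 is 2.32 Å long (0.15).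

Where does the transition state lie? The transition state is reached at 46% of the stretch of the path in which the bonds change. How high does it stand? The calculation gives a barrier of 9.8 kcal/mol in electronic energy above the complex of the two partners at B3LYP-D3(BJ)/def2-SVP in the gas phase. Beside it stands a barrier of 13.4 kcal/mol in electronic energy above the complex of the two partners at ωB97M-V/def2-TZVP//B3LYP-D3(BJ)/def2-SVP in the gas phase. How far have the forming bonds come there? The two forming bonds have made 36% of their change in bond order at the transition state, on average: by that measure (under 40% early, over 60% late) it is early; where it lies on the way, in per cent of the stretch, is another measure. Along the path the bonds change in one stage.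

Now check C6-C2 and O8-C3 again on the other side of the saddle point: how long are they there, and what bond orders do they carry? 96% into the stretch of the path in which the bonds change, the electronic energy at B3LYP-D3(BJ)/def2-SVP in the gas phase stands at 18.1 kcal/mol below the complex of the two partners; C6-C2 is 1.58 Å long (bond order 0.95), O8-C3 is 1.61 Å long (0.85). From the point at 96% of that stretch the energy has 10.0 kcal/mol yet to fall to the minimum at the product end of the path. For the whole step there is a reaction energy that comes to -28.1 kcal/mol in electronic energy between the minima at the two ends of the path at B3LYP-D3(BJ)/def2-SVP in the gas phase.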